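Begin at the reactant end of the path, before any bond has started to change, with the reaction as drawn: `C[BH-:1](C)/[O+:3]=[CH:4]/C>>C[B:1](C)[O:3][CH2:4]C`. The step drawn here, read from left to right, is a hydride shift from boron to carbon in the Lewis adduct of a borane and a carbonyl compound.

What do you have in front of you at that end? One molecule, with boron and oxygen joined. Count the neighbours of B1: two methyl groups, the hydrogen H1 and O3, four in all, and B1 bears a formal negative charge. Now go to O3. It is bonded to B1 and doubly bonded to C4, and it bears a formal positive charge. The two charges cancel, so the molecule as a whole is neutral. And C4? It has three neighbours: O3, a methyl group and a hydrogen of its own, which stays on C4 in the product as well.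

Which bonds must change to reach the other end? Compare the two drawings atom by atom, as you would on the board. H1 sits on B1 on the left of the arrow and on C4 on the right. So H1-C4 forms and B1-H1 breaks: one new bond, one lost. C4-O3 drops to a single bond. B1-O3 is drawn as a single line on both sides of the arrow.

What stands at the product end? B1 has three neighbours there, its two methyl groups and O3, and it bears no formal charge. O3 has two neighbours, B1 and C4, and it bears no formal charge either. C4 has four neighbours: O3, its methyl group, its original hydrogen and the former H1. Read from the oxygen outward, C4 and its methyl group now form an ethoxy group on boron.

And what surrounds the reacting atoms? O3 stands between B1 and C4 at both ends of the path, and each of those two atoms carries methyl: two groups on B1, one on C4. All three methyl groups appear unchanged on both sides of the arrow.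

A bond's progress is the share made of its change in Wiberg bond order from end to end of the path; the energies, electronic, in the gas phase, at B3LYP-D3(BJ)/def2-SVP, count from the minimum at the reactant end of the path. This step's barrier is 10.9 kcal/mol and its reaction energy -46.3 kcal/mol. At the saddle point H1-C4 measures 1.93 Å (bond order 0.10) and B1-H1 measures 1.26 Å (bond order 0.80). The 85 steps of its class, computed alike, have a median of 10% for how far the two forming and breaking bonds have come at the saddle point, and eight of ten lie between 4% and 14%; here it is 13% on the mean: this step lies at the upper edge of that span, within a point of its end. Of these steps the half with a reaction energy of -37.5 kcal/mol or under has its saddle points at a median of 12%, the other half at 10%: 2 points apart, the more downhill half the further along, but step by step the tie is weak (a correlation of -0.16 between reaction energy and progress; short of -0.50): in this class the two halves do not part clearly; this step is of the more downhill half. Three classes, computed alike and ordered by their median reaction energies, each with that median and, behind it, the median of how far the bonds have come at its saddle points: this step's class, 85 steps: -37.5 kcal/mol, 10%; a 1,3-shift of a silyl group from carbon to oxygen, 56 steps: -7.7 kcal/mol, 54%; a [1,5]-sigmatropic shift of an acyl group around a cyclopentadiene ring, 97 steps: -1.7 kcal/mol, 50%. A next step of this step's class has 6 points to allow for around the class's median: eight of ten or more of its steps keep within that.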